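In `CC[N+:1](=[CH2:8])[O-:7].C1COC([C:9]#[CH:4])O1>>CC[N:1]1[CH2:8][CH:4]=[C:9](C2OCCO2)[O:7]1`, two bonds have to be made: C8-C4 and O7-C9. As drawn, no bond breaks outright. The methylene end C8 of the left partner meets the terminal carbon C4 of the triple bond, and the oxygen O7 meets C9, the carbon that carries the ring with two oxygen atoms.

What becomes of the bonds already there? C8-N1 drops to a single bond. C4-C9, a triple bond on the left of the arrow, stands as a double bond on the right. N1 carries a formal positive charge and O7 a formal negative one on the left, and the product carries neither. N1, C8, C4, C9 and O7 make up its five-membered ring, and the ethyl group stays on N1.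

As drawn, from left to right, this step is a 1,3-dipolar cycloaddition of a nitrone to an alkyne.

Where do the energies come from? The saddle point and the minima on both sides were optimised at B3LYP-D3(BJ)/def2-SVP, and at the saddle point the reacting atoms form a ring of five atoms. The two other levels here are single points on those geometries.

How high is the barrier at the geometry's own level, and what energy lies between the two ends of the path? Energies are given in electronic energy at B3LYP-D3(BJ)/def2-SVP in the gas phase and a barrier is counted from the complex of the two partners, unless something else is named. The calculation arrives at a barrier that comes to 12.4 kcal/mol above the complex of the two partners, in electronic energy at B3LYP-D3(BJ)/def2-SVP in the gas phase. For the whole step it has a reaction energy of -45.9 kcal/mol between the minima at the two ends of the path, in electronic energy at B3LYP-D3(BJ)/def2-SVP in the gas phase.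

What does M06-2X/def2-TZVP make of this saddle point? The single points come to a barrier that comes to 16.6 kcal/mol above the complex of the two partners, in electronic energy at M06-2X/def2-TZVP//B3LYP-D3(BJ)/def2-SVP in the gas phase. Set against B3LYP-D3(BJ)/def2-SVP, M06-2X/def2-TZVP//B3LYP-D3(BJ)/def2-SVP raises the barrier, counted from the complex of the two partners, by 4.2 kcal/mol; both barriers are in electronic energy in the gas phase. For the whole step, the same single points yield a reaction energy of -45.9 kcal/mol between the minima at the two ends of the path, in electronic energy at M06-2X/def2-TZVP//B3LYP-D3(BJ)/def2-SVP in the gas phase.

And ωB97M-V/def2-TZVP, the remaining level? Its single points lead to a barrier that comes to 15.9 kcal/mol above the complex of the two partners, in electronic energy at ωB97M-V/def2-TZVP//B3LYP-D3(BJ)/def2-SVP in the gas phase. Set against B3LYP-D3(BJ)/def2-SVP, ωB97M-V/def2-TZVP//B3LYP-D3(BJ)/def2-SVP raises the barrier, counted from the complex of the two partners, by 3.5 kcal/mol; both barriers are in electronic energy in the gas phase. The two ends of the path then stand at a reaction energy of -47.7 kcal/mol between the minima at the two ends of the path, in electronic energy at ωB97M-V/def2-TZVP//B3LYP-D3(BJ)/def2-SVP in the gas phase.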